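In `CCC(=O)[C@@H:6]1[CH2:2][C:5](c2ccccc2)=[N:9]1>>CCC(=O)/[CH:6]=[N:9]\[C:5](c1ccccc1)=[CH2:2]` one bond has to be broken, C2-C6, and none has to be made between atoms that start out unconnected. The starting molecule is a ring of four atoms, three carbons and one nitrogen, with one carbon-nitrogen double bond in the ring. Its atoms run C6, C2, C5, N9 and back to C6. C6 carries one hydrogen and a propanoyl group, with the ketone carbonyl joined straight to the ring, and it is a stereocentre as drawn. C2 is a ring methylene with two hydrogens. C5 carries a phenyl group and is double-bonded to N9, and N9 has no substituent beyond its two ring neighbours. C2-C6 breaks and the ring opens to a chain. C2-C5 rises to a double bond, and C2 is now a terminal methylene end on C5. N9-C6 rises to a double bond, and C6 now bears the propanoyl group, its hydrogen and N9 alone. C5-N9 drops to a single bond, and N9 now links the two new double bonds, with the propanoyl group and C5 drawn on the same side of N9-C6. This reaction's class has a card (the numbers of one class's reactions, counted together), which rests on 46 reactions of our own computing; each is, as drawn, a four-electron ring opening of a 1-azetine; without exception they start from a 1-azetine with a methoxy or phenyl group at position 2 and a group at position 4, or a 4-methyl-1-azetine with a second group at position 4; of each the card counts the path that forms the new carbon-nitrogen double bond in the (Z) form. The level is ωB97M-V/def2-TZVP//B3LYP-D3(BJ)/def2-SVP in the gas phase, the energies are electronic, and a barrier counts from the minimum at the reactant end of the path. 37.6 kcal/mol is the card's median barrier, and 35.7 kcal/mol to 41.6 kcal/mol holds eight of ten of its barriers. The card checks itself: one member is left out and estimated by the median of the rest, and so each in turn; the mean miss is 1.8 kcal/mol, and for 65% of the members the estimate comes within two kcal/mol. The other members' median gives this reaction 37.7 kcal/mol. Calculated, this reaction's barrier is 37.0 kcal/mol. This reaction's barrier falls inside the span of eight of ten of the card's barriers. The estimate stands 0.7 kcal/mol too high, which is smaller than the 1.8 kcal/mol that the card errs by on the mean. At the saddle point, C2-C6 measures 2.15 Å to 2.19 Å in eight of ten of the card's reactions, 2.17 Å by the card's estimate and 2.15 Å in the calculation.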